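For the step `c1nc(c2c(ncn2C(C)C)n1)NC(=O)c1ccc(-[c:8]2[n:11][n:7][c:2]([n:9][n:10]2)C)cc1.[CH:4]1=[CH:6][C@@H]2C[C@H]1CC2>>[N:10]1=[N:9][C@:2]2(C)[C@@H:6]3[C@@H]4C[C@H]([C@@H:4]3[C@:8]1([N:11]=[N:7]2)c1ccc(cc1)C(=O)Nc1ncnc2ncn(c12)C(C)C)CC4`, what is the barrier, and how long are C8-C4 and C2-C6 in the transition structure?

On seeing the structures the forecaster thought of the electron-poor tetrazine ring as the diene and of the norbornene double bond as the dienophile. In kind, the step is a cycloaddition of an alkene to a tetrazine, as far as the bicycle that still holds nitrogen. In the tetrazine ring C8 bears the aryl group and C2 bears the methyl group, while C4 and C6 are the two alkene carbons of the norbornene. Two bonds form, C8-C4 and C2-C6. The forecaster saw the structures, the changing bonds, the method and what was asked, but no number.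

The forecaster reasoned that the low-lying acceptor orbital of the tetrazine and the norbornene alkene should both favour reaction. It reasoned that the attraction between the alkene and the ring would be largely lost or reorganised at the transition state. Puckering the tetrazine ring should also cost energy. The forecaster judged that the aryl and methyl groups would activate the ring less than stronger acceptors would. The para amide was thought to make the aryl group mildly electron-withdrawing, which should help slightly. From these points the forecaster concluded with a figure for the barrier.

The forecaster reasoned that an unsymmetrical diene should give a slight imbalance between the two new bonds. It thought that C8 would want to keep conjugation with the benzene ring and would be the more encumbered carbon. It also thought that C8 could stabilise developing electron density or radical character if its bond stayed the longer one. The forecaster reasoned that C2 would be less encumbered by the flat aryl group and would gain less from staying planar. It concluded that C2-C6 should be the shorter bond and C8-C4 the longer one. The forecaster reasoned that a symmetric alkene with no polarising substituent should keep the difference small.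

The source of both energies and geometries is OrbMol v2 (a neural network potential). The potential approximates ωB97M-V with def2-TZVPD. A small network taught on like steps at the potential's target DFT level corrected both geometries and energies. Throughout, counting starts at the complex of the two partners, in gas-phase electronic energy. The computation returns a 15.1 kcal/mol barrier. The blind forecast of 15.0 kcal/mol for the barrier lies 0.1 kcal/mol under the calculated value. Between the two sides of the step lies a -21.9 kcal/mol reaction energy, between the path's two minima. Only one starting conformer and arrangement of the partners was followed.

Now the bonds. Here GFN2-xTB provided charges and Wiberg bond orders. The two new bonds appear with C8-C4 at 1.56 Å at the product end and C2-C6 at 1.55 Å at the product end of the path. The alkene bond of the norbornene shows a bond order of 1.52 for C4-C6 at the saddle point. The tetrazine ring has a bond order of 1.56 for N7-N11 and a bond order of 1.51 for N10-N9. Around C8 the ring shows a bond order of 1.22 for N11-C8 and a bond order of 1.26 for C8-N10. Around C2 it shows a bond order of 1.22 for C2-N7 and a bond order of 1.25 for C2-N9. The two new bonds carry a bond order of 0.26 for C8-C4 and a bond order of 0.30 for C2-C6.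

The optimised saddle point has a C8-C4 separation of 2.20 Å in the transition structure. The guess of 2.27 Å for C8-C4 is 0.07 Å longer than the calculated value. C2-C6 at the saddle point, 2.15 Å, is shorter than C8-C4, 2.20 Å. The blind guess of 2.17 Å for C2-C6 at the saddle is 0.02 Å longer than the calculated value.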